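The forecaster saw the drawn structures and the two bonds that change, and it saw no computed number. The reaction as drawn is `C1N(CCCCCC1)c1n2ncnc2n[c:3]([Cl:6])c1-c1c(cc(cc1F)F)F.C[NH:9]C>>Fc1cc(c(-c2c(N3CCCCCCC3)n3c(n[c:3]2[NH+:9](C)C)ncn3)c(F)c1)F.[Cl-:6]`. In the substrate, C3 is a ring carbon that bears Cl6 and stands next to a ring nitrogen. N9 belongs to the dimethylamine and carries one hydrogen. C3-N9 forms and C3-Cl6 breaks. In the products N9 bears a positive formal charge and keeps its hydrogen, and chlorine appears as chloride. The drawn equation contains no base. The change drawn is an attack of a neutral amine on a chlorine-bearing heteroaryl carbon.

The forecaster reasoned that the adjacent ring nitrogen and the fused triazole should activate C3. The forecaster thought that the trifluorophenyl group on the neighbouring carbon would withdraw electrons and also hinder approach somewhat. It expected the ring amino group to donate electrons and partly cancel the activation. The forecaster reasoned that the neutral amine would develop positive charge and that chloride would develop negative charge. The forecaster judged this separation of charge to be costly, and it expected the barrier to reflect that cost. The same cost was thought to place the transition state fairly late. The forecaster pictured the new bond C3-N9 as well formed and the old bond C3-Cl6 as clearly stretched, because chloride departure should relieve the charge on the ring.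

Behind the energies and coordinates stands a neural network potential named OrbMol v2. Values are gas-phase electronic energy, counted from the two partners' complex, where nothing else is named. For the step as drawn the computation gives a 20.8 kcal/mol barrier, and the blind forecast of 30.0 kcal/mol for the barrier proved 9.2 kcal/mol too high. The overall step carries a reaction energy of -9.2 kcal/mol, between the minima at either end, where the products remain together as an ion pair. One starting conformer underlies the barrier.

The two changing bonds come next. GFN2-xTB provided charges and Wiberg bond orders. For the bond that forms, the computed structure has C3-N9 at 1.46 Å at the end of the path. The saddle point has a C3-N9 bond order of 0.64 in the transition structure alongside C3-N9 measuring 1.69 Å at the saddle point. The guess of 1.75 Å for C3-N9 proved 0.06 Å too long. The bond that breaks enters with C3-Cl6 of length 1.74 Å at the path's reactant end. The transition state carries a C3-Cl6 bond order of 0.79 in the transition structure and C3-Cl6 measuring 1.90 Å at the saddle point. The guess of 2.25 Å for C3-Cl6 proved 0.35 Å too long. The potential imitates ωB97M-V/def2-TZVPD. The energy of the saddle point was lowered by three tenths of a kcal/mol, a correction fitted to DFT on similar steps.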